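`[CH2:1]=[S+:2][O-:9].C/[CH:6]=[CH:3]\c1cccnc1`

Which atoms make up the ring in which the bonds change? They are C1, S2, O9, C6 and C3, five reacting atoms, and the reaction as drawn is `[CH2:1]=[S+:2][O-:9].C/[CH:6]=[CH:3]\c1cccnc1>>C[C@H:6]1[O:9][S:2][CH2:1][C@H:3]1c1cccnc1`.

The step drawn here, read from left to right, is a 1,3-dipolar cycloaddition of a sulfine (a thiocarbonyl oxide) to an alkene.

What are the two molecules on the left? One is the sulfine `[CH2:1]=[S+:2][O-:9]`. Its methylene carbon C1 is doubly bonded to S2, which carries a formal positive charge, and S2 is singly bonded to O9, which carries a formal negative charge. The other is the alkene `C/[CH:6]=[CH:3]\c1cccnc1`, whose double bond joins C3 and C6. C6 bears a methyl group, and C3 bears a pyridine ring, attached at the ring carbon beta to the ring nitrogen. As drawn, these two groups stand cis across the double bond.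

What stands on the right? There is one molecule, `C[C@H:6]1[O:9][S:2][CH2:1][C@H:3]1c1cccnc1`, a saturated five-membered ring of three carbons, one sulfur and one oxygen. S2 and O9 carry no formal charge on this side, and C3 and C6 are drawn as stereocentres.

Which bonds are new? C1-C3 forms, joining the methylene end of the sulfine to the alkene carbon with the pyridine ring. O9-C6 forms, joining the oxygen to the alkene carbon with the methyl group.

Which bonds are gone? Two double bonds are gone: C1-S2 drops to a single bond, and C3-C6 drops to a single bond.

A single level serves throughout, B3LYP-D3(BJ)/def2-SVP in the gas phase, for geometries and harmonic frequencies too; throughout this class two molecules become one; both reaction energies are taken between the separate, relaxed molecules of the two sides, the reactant side's energy being taken off the product side's.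

A correction of +4.9 kcal/mol leads from this step's reaction energy of -46.8 kcal/mol in electronic energy to -41.9 kcal/mol with zero-point energy.

Every vibration keeps some energy even at absolute zero, its zero-point energy; two molecules end as one, so free motion has turned into further vibrations, and the product side holds more zero-point energy.

Over 22,029 computed steps of every class in which two molecules become one (up to 28 non-hydrogen atoms), the middle one of the corrections is +4.5 kcal/mol; four in five stay between +3.4 kcal/mol and +5.6 kcal/mol; where no class is known, add 4.5 kcal/mol to the electronic reaction energy and keep a margin of 1.1 kcal/mol. That count is mostly of cycloadditions, though, and a whole class of any kind can lie outside its margin.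

In this one class 512 steps are counted: median correction +4.7 kcal/mol, four fifths of them between +4.3 kcal/mol and +5.1 kcal/mol; this step's own correction lies inside that range.

To estimate the reaction energy with zero-point energy of a further step of this class, add 4.7 kcal/mol to its electronic reaction energy and allow 0.4 kcal/mol, that range's farthest reach from its median; it is the correction's spread that the margin measures: how accurate the reaction energy is at this level is another matter.

For this step the count of molecules alone leads to -42.3 kcal/mol, the calculation to -41.9 kcal/mol: a gap of 0.4 kcal/mol, inside the count's margin of 1.1 kcal/mol.

The class's rule on this step: -46.8 kcal/mol plus 4.7 kcal/mol gives -42.1 kcal/mol, 0.2 kcal/mol from the computed -41.9 kcal/mol, inside the class's margin of 0.4 kcal/mol; on this step the class's rule is the closer of the two. A basis as small as def2-SVP describes oxidised sulfur poorly. B3LYP-D3(BJ)/def2-SVP puts this step's electronic reaction energy too low: on the same geometries ωB97M-V/def2-TZVP gives -38.6 kcal/mol.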